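Bonds to make and break, read off `[CH:2]#[N+:4][NH-:9].CCOC(=O)[C:5]1=[CH:1]CCCC1>>CCOC(=O)[C@@:5]12CCCC[C@@H:1]1[NH:9][N:4]=[CH:2]2`: C2-C5 and N9-C1 have to form, and nothing drawn as a single bond breaks.

As drawn, from left to right, this step is a 1,3-dipolar cycloaddition of a nitrile imine to an alkene.

On the left, `[CH:2]#[N+:4][NH-:9]` is a chain of three atoms: C2 carries one hydrogen and is triple-bonded to N4, N4 carries the formal plus charge, and N9 carries one hydrogen and the formal minus charge. Its partner `CCOC(=O)[C:5]1=[CH:1]CCCC1` is a six-membered carbon ring with its double bond between C5 and C1. The ethyl ester group stands on C5, and C1 carries one hydrogen.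

On the right, `CCOC(=O)[C@:5]12[CH:2]=[N:4][NH:9][C@H:1]1CCCC2` is one neutral bicyclic molecule. Its new five-membered ring runs through C5, C2, N4, N9 and C1, and it shares the C5-C1 edge with the six-membered carbon ring. C5-C1 drops to a single bond. C2-N4 is triple on the left and double on the right. C5 holds the ester group, C2, C1 and a ring methylene; C1 holds one hydrogen, N9, C5 and a ring methylene. Both are drawn as stereocentres. N9 links N4 and C1 and carries one hydrogen, and neither nitrogen bears a formal charge.

The energies are electronic, in the gas phase; each reaction energy is taken between the separate, relaxed molecules of the two sides; the geometries come from B3LYP-D3(BJ)/def2-SVP and stay the same at both levels. For this step the calculation gives a reaction energy of -59.9 kcal/mol at B3LYP-D3(BJ)/def2-SVP and of -53.0 kcal/mol at B3LYP-D3(BJ)/def2-TZVP; the shift is +6.9 kcal/mol. Among the 323 steps counted for this class, the same change of level shifts the reaction energy by +6.8 kcal/mol in the median, by +5.8 kcal/mol to +9.1 kcal/mol in eight of ten; this step, one of those counted, lies inside that span. With a further step of this class in hand, the reaction energy at B3LYP-D3(BJ)/def2-TZVP is estimated as the one at B3LYP-D3(BJ)/def2-SVP plus 6.8 kcal/mol, allowing 2.3 kcal/mol, as far as that span reaches from the median; what the margin covers is the shift's spread among the counted steps, not the error of either level. On this step: -59.9 kcal/mol plus 6.8 kcal/mol gives -53.1 kcal/mol; the calculation at B3LYP-D3(BJ)/def2-TZVP has -53.0 kcal/mol; the difference, 0.1 kcal/mol, is inside the margin. On the same geometries the more reliable ωB97M-V/def2-TZVP gives this step a reaction energy of -65.8 kcal/mol.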